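`C/[N:3]=[N+:9](\C)[N-:5]c1cccc(F)c1.C[C:6]#[CH:8]`

The bonds that have to be made are N3-C6 and N5-C8, in the reaction `C/[N:3]=[N+:9](\C)[N-:5]c1cccc(F)c1.C[C:6]#[CH:8]>>C[N:3]1[N:9](C)[N:5](c2cccc(F)c2)[CH:8]=[C:6]1C`. As drawn, from left to right, this step is a 1,3-dipolar cycloaddition of an azimine to an alkyne. On the left, N3 carries a methyl group and is drawn double to N9, which carries a methyl group as well and the formal positive charge. N5 carries the formal negative charge and an aryl ring with fluorine in the meta position. In the alkyne, C6 bears a methyl group and C8 a hydrogen. Both new bonds run from an end of the chain N3, N9, N5 to an alkyne carbon: N3 goes to the methyl-bearing C6, N5 to the hydrogen-bearing C8, and N9 gains no new bond. On the right, N3-N9 is drawn as a single bond and C6-C8 as a double bond. The drawn product carries no formal charges and has a five-membered ring of three nitrogens and two carbons. Its ring sequence runs N3, N9, N5, C8, C6 and back to N3, which places the methyl groups of N3 and C6 on neighbouring ring atoms.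

Progress along the path can be read from the lengths and bond orders of N3-C6 and N5-C8; bond orders are Wiberg bond orders in the IAO basis. The level is B3LYP-D3(BJ)/def2-SVP in the gas phase and the energies are given in electronic energy, unless something else is named; a barrier is counted from the complex of the two partners. For the pairs N3, C6 and N5, C8, the calculation finds that at 4% of the stretch of the path in which the bonds change the electronic energy at B3LYP-D3(BJ)/def2-SVP in the gas phase is 12.3 kcal/mol above the complex of the two partners, with N3-C6 at 2.55 Å (bond order 0.07), N5-C8 at 2.55 Å (0.06).

Where does the transition state lie? The transition state lies at 41% of the stretch of the path in which the bonds change. Judged by how far the bond changes have come, the transition state is early. How high does it stand? Its height comes out as a barrier of 22.5 kcal/mol in electronic energy above the complex of the two partners at B3LYP-D3(BJ)/def2-SVP in the gas phase. Beside that stands a barrier of 24.2 kcal/mol in electronic energy above the complex of the two partners at ωB97M-V/def2-TZVP//B3LYP-D3(BJ)/def2-SVP in the gas phase.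

Has one of the two new bonds come further at the transition state? N3-C6 and N5-C8 are about equally far along at the transition state. Do N3-C6 and N5-C8 change together or one after the other? Along the path N5-C8 and N3-C6 change together. Along the path the bonds change in one stage. Where do N3-C6 and N5-C8 reach the midpoint of their change? N3-C6 reaches half of its change at 54% of the stretch of the path in which the bonds change, and N5-C8 reaches half of its change at 54% of that stretch.

At N3-C6 and N5-C8 the path then shows that at 99% of the stretch of the path in which the bonds change the electronic energy at B3LYP-D3(BJ)/def2-SVP in the gas phase is 30.1 kcal/mol below the complex of the two partners, with N3-C6 at 1.46 Å (bond order 1.05), N5-C8 at 1.53 Å (0.95).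

The point at 99% of that stretch is not the path's end: its energy stands 11.0 kcal/mol above the minimum at the product end of the path. The calculation gives a reaction energy of -41.1 kcal/mol in electronic energy between the minima at the two ends of the path at B3LYP-D3(BJ)/def2-SVP in the gas phase.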